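The forecaster's first thought on seeing the structures would be a lone pair on nitrogen reaching for the middle carbon of a cumulated diene. I follow that line before I look at anything else.

Let me fix the names. In the calculation, partner A is `[CH2:8]=[C:7]=[CH2:3]`, which bears C3, C7 and C8, and partner B is `C/C=[N:9]\C`, which bears N9. The drawn change is plain. N9-C7 forms. The drawn product carries a positive formal charge on N9 and a negative one on C3. No bond is drawn as broken.

Now the reasoning of the forecast. The forecaster reasoned that nothing in either molecule would steady the separated charges. It reasoned that the allene has no group to hold the negative charge, so only allylic spreading toward the other methylene end should help. The forecaster judged the nitrogen to be an ordinary nucleophile, and it thought that the methyl groups would do little for the positive charge. The forecaster argued that making two opposite charges from two neutral molecules without a medium around them should be costly. It expected the product to lie high above the complex. From that, the forecaster inferred a costly climb. It also inferred that the transition state would look like the product, with the new bond expected to be close to its final length and the charges expected to be largely developed.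

That is the forecast. Now I ask what the geometry does. How close have the two atoms come at the saddle point? The calculation gives N9-C7 measuring 1.79 Å at the transition state, and the path ends with N9-C7 measuring 1.50 Å at the product end of the path.

Next I want the bonding. One convention is needed: charges are IAO charges and bond orders are Wiberg bond orders in the IAO basis, at B3LYP-D3(BJ)/def2-SVP. The calculation gives an N9-C7 bond order of 0.54 at the transition state. On progress, N9-C7 has made 59% of its change in bond order. The two allene bonds come next, and the calculation gives a C3-C7 bond order of 1.65 and a C8-C7 bond order of 1.68.

Where has the charge gone? By the calculation, partner A has taken up 0.39 e of charge at the transition state.

Now the energies, and I commit to a convention: energies are given in electronic energy at ωB97M-V/def2-TZVP//B3LYP-D3(BJ)/def2-SVP in the gas phase, unless something else is named, and a barrier is counted from the complex of the two partners. For the climb the calculation gives a 25.8 kcal/mol barrier in electronic energy above the complex of the two partners at ωB97M-V/def2-TZVP//B3LYP-D3(BJ)/def2-SVP in the gas phase. For the whole step it gives a reaction energy of 23.2 kcal/mol in electronic energy between the minima at the two ends of the path at ωB97M-V/def2-TZVP//B3LYP-D3(BJ)/def2-SVP in the gas phase.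

What does bending cost each molecule? By the calculation, the electronic distortion energy of partner A at B3LYP-D3(BJ)/def2-SVP in the gas phase, 21.8 kcal/mol, is larger than that of partner B, 1.7 kcal/mol.

I go through the items one at a time. On the barrier: the blind forecast of 35.0 kcal/mol for the barrier in electronic energy above the complex of the two partners at ωB97M-V/def2-TZVP//B3LYP-D3(BJ)/def2-SVP in the gas phase came out 9.2 kcal/mol too high. On the new bond's length: the blind forecast of 1.70 Å for N9-C7 at the transition state came out 0.09 Å too short, which counts as a hit. On the position of the saddle point along the path: the blind forecast that the transition state would be late does not hold: this is a central transition state.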